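What happens to the bonds in `FC(F)(F)c1ccc([C@H:6]([CH3:5])[O:2][CH:3]=[O:1])cc1>>FC(F)(F)c1ccc([CH:6]=[CH2:5])cc1.[O:2]=[CH:3][OH:1]`, and how does the reaction energy of this step come out?

The ring of atoms in which the bonds change has six members: H5, C5, C6, O2, C3 and O1.

The step drawn here, read from left to right, is an ester pyrolysis (syn elimination of an acid from a carboxylic or carbonic ester).

On the left stands one molecule, `[CH3:5][C@H:6]([O:2][CH:3]=[O:1])c1ccc(C(F)(F)F)cc1`, the formate ester of a secondary benzylic alcohol. Its ester oxygen O2 joins the formyl carbon C3 to C6, and O1 is the carbonyl oxygen on C3. C6 is the benzylic carbon and, as drawn, a stereocentre; the aryl ring on it bears the trifluoromethyl group in the para position. C5 is a methyl carbon, and H5 is one of its three hydrogens.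

On the right stand two molecules: `[CH2:5]=[CH:6]c1ccc(C(F)(F)F)cc1`, a styrene with the trifluoromethyl group para to the vinyl group, and `[O:2]=[CH:3][OH:1]`, formic acid. The new bond on the product side is H5-O1. H5-C5 breaks, and C6-O2 breaks. C5-C6 rises to a double bond, and C5 and C6 are the two carbons of the vinyl group. O2-C3 rises to a double bond, and C3-O1 drops to a single bond. The carbonyl oxygen of the ester, O1, is the hydroxyl oxygen of the acid, and the ester oxygen O2 is the carbonyl oxygen of the acid. C6 is no stereocentre in the styrene.

The geometries, the harmonic frequencies and the energies all come from one level, B3LYP-D3(BJ)/def2-SVP in the gas phase; for both reaction energies the reactant side's energy is taken off the product side's: a difference between the separate, relaxed molecules of the two sides; the class is one in which one molecule becomes two; each species counts as an ideal gas at 1 atm, 298.15 K. A correction of -13.8 kcal/mol leads from this step's reaction energy of 19.0 kcal/mol in electronic energy to 5.2 kcal/mol in free energy. One molecule ends as two, so vibration has turned into free motion: the entropy term alone comes to -11.8 kcal/mol; the remaining -2.0 kcal/mol of the correction comes from zero-point energy and thermal enthalpy. Class aside, over 8,144 computed steps in which one molecule becomes two, none larger than 24 non-hydrogen atoms, the corrections centre on a median of -15.1 kcal/mol, with four in five between -17.1 kcal/mol and -13.3 kcal/mol; a step of an unknown class can go by this: take 15.1 kcal/mol off its electronic reaction energy, give or take 2.0 kcal/mol. The margin is too narrow for some kinds of splitting, though, which take off about 18 kcal/mol. Among 226 counted steps of this class the median correction is -14.9 kcal/mol; -15.9 kcal/mol to -14.0 kcal/mol holds four in five; this step lies over that range. To estimate the reaction energy in free energy of a further step of this class, take 14.9 kcal/mol off its electronic reaction energy and allow 1.0 kcal/mol, as far as that range reaches from the median; neither margin says how accurate a reaction energy is at this level: each measures the spread of the correction. On this step the coarser rule gives 3.9 kcal/mol against 5.2 kcal/mol computed: 1.3 kcal/mol apart, inside the coarser rule's margin of 2.0 kcal/mol. With the class's median instead, 19.0 kcal/mol less 14.9 kcal/mol makes 4.1 kcal/mol, 1.1 kcal/mol away from the computed 5.2 kcal/mol, outside the class's margin of 1.0 kcal/mol; here the class's rule comes nearer.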